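The forecaster's first question on seeing the two structures would be what has moved, and from which carbon to which. The step is drawn as `COC(=O)C[C:9]1=[CH:5][C@H:2]([SiH3:8])[CH:3]=[CH:7]1>>COC(=O)C[C:9]1=[CH:7][C@@H:3]([SiH3:8])[CH:2]=[CH:5]1`. On the left, Si8 sits on C2, the double bonds are C3-C7 and C9-C5, and the side chain with the ester group hangs on C9. On the right, Si8 sits on C3, the double bonds are C2-C5 and C7-C9, and C9 still bears that side chain. C2 and C3 are neighbours in the ring, and the ring itself stays whole. So Si8-C3 forms and Si8-C2 breaks. As drawn, from left to right, this step is a [1,5]-sigmatropic shift of a silyl group around a cyclopentadiene ring.

What can be said of the height of this step from the drawing alone? The forecaster reasoned that a large, polarizable, electropositive silicon atom with long, weak bonds to carbon should hold a bridged arrangement at the transition state with the help of low-lying empty orbitals. The forecaster concluded that the barrier should be low. The forecaster judged that the side chain on C9 would perturb the barrier only slightly. And the shape of the saddle point? The forecaster argued that the two ends of the path should be nearly equal in energy. The transition state should then lie midway, with silicon roughly equidistant from C2 and C3. The forecaster expected both partial bonds to be stretched beyond a normal single bond between silicon and carbon. The forecaster expected Si8-C2 to be marginally shorter than Si8-C3, given a slight asymmetry from the remote side chain.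

Is there one saddle point to speak of, and does anything lie between the two ends? The optimised structure has a single imaginary frequency of 365i cm-1, and the path runs in one stage. What are the lengths at the ends? Silicon starts from an Si8-C2 distance of 1.92 Å at the reactant end of the path, and the path closes on an Si8-C3 distance of 1.92 Å at the product end of the path. Those values give the yardstick. Now the bond being made: the saddle point has an Si8-C3 distance of 2.15 Å at the transition state. The forecast of 2.22 Å for Si8-C3 is 0.07 Å longer than the calculated value and counts as a hit. And the bond being given up: the same structure shows an Si8-C2 distance of 2.15 Å. The forecast of 2.20 Å for Si8-C2 is 0.05 Å longer than the calculated value and counts as a hit.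

Next comes the question of energy, and a number means little until its terms are fixed. Energies are given in electronic energy at ωB97M-V/def2-TZVP//B3LYP-D3(BJ)/def2-SVP in the gas phase, unless something else is named, and a barrier is counted from the minimum at the reactant end of the path. How do the two ends compare? The calculation arrives at a reaction energy in electronic energy between the minima at the two ends of the path at ωB97M-V/def2-TZVP//B3LYP-D3(BJ)/def2-SVP in the gas phase that comes to -0.2 kcal/mol. Could the surrounding medium alter the climb? Going from the gas phase to the SMD (solvation model based on density) continuum model of toluene at B3LYP-D3(BJ)/def2-SVP, in electronic energy, moves the barrier, counted from the reactant at its lowest located minimum, by 0.3 kcal/mol, which counts as about the same. Going from the gas phase to the SMD (solvation model based on density) continuum model of acetonitrile at B3LYP-D3(BJ)/def2-SVP, in electronic energy, moves the barrier, counted from the reactant at its lowest located minimum, by 0.5 kcal/mol, which counts as about the same. And how much hangs on the choice of level? With the saddle point and the minima on both sides kept as optimised at B3LYP-D3(BJ)/def2-SVP, the barrier in electronic energy above the minimum at the reactant end of the path in the gas phase comes to 14.0 kcal/mol at B3LYP-D3(BJ)/def2-SVP, 12.0 kcal/mol at M06-2X/6-31G(d), 11.6 kcal/mol at M06-2X/def2-TZVP, 13.5 kcal/mol at ωB97X-D/def2-TZVP and 12.7 kcal/mol at ωB97M-V/def2-TZVP. Concerning the height of the climb, the blind forecast of 15.0 kcal/mol for the barrier in electronic energy above the minimum at the reactant end of the path at ωB97M-V/def2-TZVP//B3LYP-D3(BJ)/def2-SVP in the gas phase lies 2.3 kcal/mol over the calculated value.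

One matter remains, and it calls for a measure of bonding. The bond orders are of Wiberg's kind, in the IAO basis and the charges are IAO charges, at B3LYP-D3(BJ)/def2-SVP. What happens in the ring? The saddle point has C2-C5 with a bond order of 1.34 at the transition state and C3-C7 with a bond order of 1.34. Beside them stand C7-C9 with a bond order of 1.42 and C9-C5 with a bond order of 1.41. What of the atoms at either end of the shift? The calculation places -0.35 e on C2 at the reactant end of the path and -0.24 e on C2 at the transition state. For the other carbon it has -0.16 e on C3 at the reactant end of the path and -0.24 e on C3 at the transition state. Silicon itself carries 0.65 e on Si8 at the reactant end of the path and 0.68 e on Si8 at the transition state. Finally, the two bonds to silicon: the saddle point has Si8-C3 with a bond order of 0.43 and Si8-C2 with a bond order of 0.43. Si8-C3 stands at 51% of its change in bond order, and Si8-C2 stands at 50% of its change in bond order. The two forming and breaking bonds have made 50% of their change in bond order on average. As for where the saddle point stands, the blind forecast that the transition state would be central holds: the saddle point is central.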